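`C[C:7](O)=[O:9].[H]/[N:1]=[C:4](/C)N`

Bonds have to be made and broken among C7, O9, C4 and N1 in this reaction: `C[C:7](O)=[O:9].[H]/[N:1]=[C:4](/C)N>>C[C@@:7]1(O)[O:9][C@@:4](C)(N)[NH:1]1`. A carbon-nitrogen bond forms, a carbon-oxygen bond forms, a carbon-nitrogen double bond becomes a single bond and a carbon-oxygen double bond becomes a single bond: this step and the other members of its class, steps that start from two molecules, taken from a public data set and computed anew, share this pattern of bonds. Membership goes by the changing bonds and by which of them share an atom, not by what else the molecules bear; the largest member has 9 non-hydrogen atoms. The first molecule is acetic acid: its carboxyl carbon C7 carries a methyl group and a hydroxyl group and is double-bonded to the carbonyl oxygen O9. The second molecule is acetamidine: its central carbon C4 carries a methyl group and an amino group and is double-bonded to the imine nitrogen N1, which bears one hydrogen. The new bond C7-N1 joins the carboxyl carbon of the acid to the imine nitrogen of the amidine. The new bond O9-C4 joins the carbonyl oxygen of the acid to the central carbon of the amidine. C7-O9 drops to a single bond, and C4-N1 drops to a single bond. At the saddle point, C7, N1, C4 and O9 make up a ring of four atoms. New in the product is the ring of these atoms, in which C7 now bears a methyl group and a hydroxyl group, C4 a methyl group and an amino group, and N1 its hydrogen. One level throughout, B3LYP-D3(BJ)/def2-SVP, gas phase, geometries and harmonic frequencies included; in this class two molecules meet at the saddle point; each barrier is taken from the separated molecules. At absolute zero the vibrations still hold energy, the zero-point energy; its change up to the saddle point corrects the electronic barrier. A correction of +1.6 kcal/mol leads from this step's barrier of 35.4 kcal/mol in electronic energy to 37.0 kcal/mol with zero-point energy. Among 46 steps of this class the correction runs from +0.9 kcal/mol to +2.3 kcal/mol in four cases of five, with +1.6 kcal/mol as its median; the step told here lies inside that range. For a further step of the class: its electronic barrier plus 1.6 kcal/mol, margin 0.7 kcal/mol: enough in at least four of five counted steps. Applied here the rule yields 37.0 kcal/mol, the calculation 37.0 kcal/mol; that leaves 0.0 kcal/mol, which is inside the margin.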